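I read the bonds off the drawing: `CC(C)(C)O[C:1](/[CH:8]=[CH:9]\[CH:4]=[CH:3]\C)=[C:5]=O>>CC(C)(C)O[C:1]1=[CH:8][CH:9]=[CH:4][C@@H:3](C)[C:5]1=O`. C5-C3 forms. C1-C8 rises to a double bond. C9-C4 rises to a double bond. C5-C1 drops to a single bond. C8-C9 drops to a single bond. C4-C3 drops to a single bond. The tert-butoxy group stays on C1, and the methyl group stays on C3. The open chain has become a ring, and I count six ring atoms in the product.

As drawn, from left to right, this step is a six-electron ring closure of a dienylketene to a cyclohexa-2,4-dienone.

Now my questions. How high is the barrier of this step? Which energy do I mean when I say barrier? How far does the number move when I change the kind of energy? I take these one kind at a time, and I begin with the convention. The level is ωB97M-V/def2-TZVP//B3LYP-D3(BJ)/def2-SVP in the gas phase and the energies are given in electronic energy, unless something else is named; a barrier is counted from the reactant at its lowest located minimum.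

I start with the bare electronic energy. The step has a barrier of 8.1 kcal/mol in electronic energy above the reactant at its lowest located minimum at ωB97M-V/def2-TZVP//B3LYP-D3(BJ)/def2-SVP in the gas phase. Next I add the zero-point energy. That brings me to a barrier of 8.2 kcal/mol in electronic energy with zero-point energy above the reactant at its lowest located minimum at ωB97M-V/def2-TZVP//B3LYP-D3(BJ)/def2-SVP in the gas phase.

The enthalpy of activation is the enthalpy difference between the saddle point and the reactant, which counts the electronic energy, the zero-point energy, the thermal energy and the pressure-volume term. For this step I note a barrier of 7.3 kcal/mol in enthalpy above the reactant at its lowest located minimum at ωB97M-V/def2-TZVP//B3LYP-D3(BJ)/def2-SVP in the gas phase. Going from electronic energy to enthalpy at B3LYP-D3(BJ)/def2-SVP in the gas phase moves the barrier, counted from the reactant at its lowest located minimum, by 0.8 kcal/mol, which counts as about the same.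

Now free energy, and I keep the harmonic treatment. I get a barrier of 10.2 kcal/mol in free energy (harmonic, 1 atm) above the reactant at its lowest located minimum at ωB97M-V/def2-TZVP//B3LYP-D3(BJ)/def2-SVP in the gas phase. Going from electronic energy to free energy (harmonic, 1 atm) at B3LYP-D3(BJ)/def2-SVP in the gas phase raises the barrier, counted from the reactant at its lowest located minimum, by 2.1 kcal/mol.

The low modes come next. With the treatment after Grimme I arrive at a barrier of 9.5 kcal/mol in free energy (low modes after Grimme, 1 atm) above the reactant at its lowest located minimum at ωB97M-V/def2-TZVP//B3LYP-D3(BJ)/def2-SVP in the gas phase. Going from electronic energy to free energy (low modes after Grimme, 1 atm) at B3LYP-D3(BJ)/def2-SVP in the gas phase raises the barrier, counted from the reactant at its lowest located minimum, by 1.4 kcal/mol.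

One choice remains for me: the standard state. I switch the harmonic treatment over and write down a barrier of 10.2 kcal/mol in free energy (harmonic, 1 M) above the reactant at its lowest located minimum at ωB97M-V/def2-TZVP//B3LYP-D3(BJ)/def2-SVP in the gas phase. With the low modes after Grimme I have a barrier of 9.5 kcal/mol in free energy (low modes after Grimme, 1 M) above the reactant at its lowest located minimum at ωB97M-V/def2-TZVP//B3LYP-D3(BJ)/def2-SVP in the gas phase.

Where does the step lead? The step shows a -36.1 kcal/mol reaction energy in electronic energy between the minima at the two ends of the path at ωB97M-V/def2-TZVP//B3LYP-D3(BJ)/def2-SVP in the gas phase. It shows a -35.6 kcal/mol reaction energy in electronic energy between the minima at the two ends of the path at B3LYP-D3(BJ)/def2-SVP in the gas phase.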